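`O=[C:7]=[C:2](F)F.CC[C:6]#[C:4]c1ccoc1`

We have two bonds to make on this board, C2-C6 and C7-C4, and the reaction as drawn is `O=[C:7]=[C:2](F)F.CC[C:6]#[C:4]c1ccoc1>>CC[C:6]1=[C:4](c2ccoc2)[C:7](=O)[C:2]1(F)F`. Nothing is drawn as breaking outright. C2-C7 drops to a single bond. C4-C6 is drawn triple on the left of the arrow and double on the right.

Let us read the two molecules slowly, atom by atom. In the left-hand one, C7 carries the oxygen and is double-bonded to C2, and C2 carries both fluorines. In the right-hand one, C6 carries the ethyl group, C4 carries the five-membered oxygen ring, and these two carbons share the triple bond. So each new bond joins a carbon of one molecule to a carbon of the other: C2 goes to C6, the carbon with the ethyl group, and C7 goes to C4, the carbon with the ring.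

Now the right side of the arrow. C7 keeps its oxygen and is bonded to C2 and C4. C2 keeps both fluorines and is bonded to C7 and C6. C6 keeps the ethyl group, and C4 keeps the five-membered oxygen ring. The product is drawn with a four-membered ring, and the five-membered oxygen ring hangs on it as a substituent. As drawn, from left to right, this step is a [2+2] cycloaddition of a ketene with an alkyne to a cyclobutenone.

Before we walk along the path, we agree on our terms. The setting, unless another is named: electronic energy, B3LYP-D3(BJ)/def2-SVP, the gas phase, with a barrier measured from the complex of the two partners. Bond orders are Wiberg bond orders in the IAO basis.

We put our fingers on C2-C6 and C7-C4. 1% of the way along the stretch of the path in which the bonds change, the electronic energy at B3LYP-D3(BJ)/def2-SVP in the gas phase lies 3.6 kcal/mol above the complex of the two partners; C2-C6 measures 2.92 Å (bond order 0.01), C7-C4 measures 2.41 Å (0.11).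

Where does the transition state lie? The transition state comes at 18% of the stretch of the path in which the bonds change. To reach that saddle point, the calculation finds a barrier that comes to 6.8 kcal/mol above the complex of the two partners, in electronic energy at B3LYP-D3(BJ)/def2-SVP in the gas phase. A second calculation gives a barrier that comes to 8.2 kcal/mol above the complex of the two partners, in electronic energy at ωB97M-V/def2-TZVP//B3LYP-D3(BJ)/def2-SVP in the gas phase.

How far have the bond changes come at that saddle point? Judged by how far the bond changes have come at the transition state, 22% on average (under 40% early, over 60% late), the transition state is early; the per cent of the stretch says where it lies on the way, which is another measure. Which of the two new bonds has come further there? At the transition state, C7-C4 is further along than C2-C6.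

And do the two new bonds change together or one after the other? Along the path C2-C6 lags behind C7-C4. At what point of the stretch is each of them half changed? C7-C4 is half changed at 22% of the stretch of the path in which the bonds change, and C2-C6 is half changed at 68% of that stretch. The path has a single stage.

We return to C2-C6 and C7-C4 on the board. 98% of the way along the stretch of the path in which the bonds change, the electronic energy at B3LYP-D3(BJ)/def2-SVP in the gas phase lies 31.5 kcal/mol below the complex of the two partners; C2-C6 measures 1.64 Å (bond order 0.89), C7-C4 measures 1.48 Å (0.98). The path goes on beyond the point at 98% of that stretch: the energy there is still 38.8 kcal/mol above the minimum at the product end of the path. For the whole step we have a -70.3 kcal/mol reaction energy between the minima at the two ends of the path, in electronic energy at B3LYP-D3(BJ)/def2-SVP in the gas phase.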